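`C1CC1[N+:3](=[CH2:1])[O-:9].Fc1cccc([C:7]#[CH:4])c1`

What does swapping the group on N3 do to the barrier of this cycloaddition and to its transition state?

Let us begin with the drawing and go slowly. In `C1CC1[N+:3](=[CH2:1])[O-:9].Fc1cccc([C:7]#[CH:4])c1>>Fc1cccc([C:7]2=[CH:4][CH2:1][N:3](C3CC3)[O:9]2)c1` the nitrogen N3 is double-bonded to C1, a methylene end, and it also carries O9 and a cyclopropyl ring. The partner `[CH:4]#[C:7]c1cccc(F)c1` has its terminal carbon C4 triple-bonded to C7, and C7 bears the fluorinated aryl ring. Two bonds form, C1-C4 and O9-C7, and a five-membered ring closes. In the other member, `[CH2:1]=[N+:3]([O-:9])CC(=O)OC`, the (methoxycarbonyl)methyl group stands where the cyclopropyl ring stood. The change therefore sits on N3, an atom that gains no new bond, right next to C1 and O9, which each gain one.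

From the structures the forecaster reasoned that the filled orbital of the nitrone should interact with the empty orbital of the arylalkyne. It reasoned that anything raising the electron density of the nitrone should lower the barrier, and that anything pulling density away should raise it. The forecaster argued that the ester group should pull density away through the one carbon that separates it from nitrogen. A cyclopropyl group bound directly to nitrogen was thought to release density through its bent bonds, which should ease both bond formations. Therefore the forecaster expected the cyclopropyl member to have the lower barrier, and it guessed the size of the gap.

Here the level is ωB97M-V/def2-TZVP//B3LYP-D3(BJ)/def2-SVP in the gas phase, energies are told in electronic energy and a barrier is measured from the separated molecules, save where something else is named. The blind forecast that the cyclopropyl member would have the lower barrier does not hold: the barrier in electronic energy above the separated molecules at ωB97M-V/def2-TZVP//B3LYP-D3(BJ)/def2-SVP in the gas phase for the cyclopropyl member, 12.7 kcal/mol, is higher than that for the (methoxycarbonyl)methyl member, 9.2 kcal/mol. As to the size of the gap, the blind forecast of 1.5 kcal/mol for the gap by which the cyclopropyl member would lie below the other, both barriers taken in electronic energy above the separated molecules at ωB97M-V/def2-TZVP//B3LYP-D3(BJ)/def2-SVP in the gas phase, came out 5.0 kcal/mol too large. Stated from one member to the other, the barrier in electronic energy above the separated molecules at ωB97M-V/def2-TZVP//B3LYP-D3(BJ)/def2-SVP in the gas phase of the (methoxycarbonyl)methyl member lies 3.5 kcal/mol below that of the cyclopropyl member.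

Now look at each transition state, one bond at a time. Take C1-C4, at the carbon next to the changed nitrogen: C1-C4 at the transition state of the (methoxycarbonyl)methyl member, 2.16 Å, is longer than that bond at the transition state of the cyclopropyl member, 2.07 Å. Bond orders are Wiberg bond orders in the IAO basis, at B3LYP-D3(BJ)/def2-SVP. For this same bond, the share of its change in bond order that C1-C4 has made at the transition state of the (methoxycarbonyl)methyl member, 34%, is smaller than that at the transition state of the cyclopropyl member, 40%. Then turn to O9-C7, at the oxygen on the other side of N3, where O9-C7 at the transition state of the cyclopropyl member, 2.34 Å, is longer than that bond at the transition state of the (methoxycarbonyl)methyl member, 2.27 Å. Its progress reads like this: the share of its change in bond order that O9-C7 has made at the transition state of the cyclopropyl member, 21%, and that at the transition state of the (methoxycarbonyl)methyl member, 23%, are about the same. At the transition state of the cyclopropyl member, C1-C4 is further along than O9-C7. Along the path as a whole, the transition state is early in both members.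

At the far end of the step stands the closed ring, `Fc1cccc(C2=CCN(C3CC3)O2)c1` in the cyclopropyl case, and there the reaction energy in electronic energy between the separate, relaxed molecules of the two sides at ωB97M-V/def2-TZVP//B3LYP-D3(BJ)/def2-SVP in the gas phase for the (methoxycarbonyl)methyl member, -56.1 kcal/mol, is lower than that for the cyclopropyl member, -52.6 kcal/mol. The calculation also has a second pair of barriers: the barrier in electronic energy above the separated molecules at B3LYP-D3(BJ)/def2-SVP in the gas phase for the (methoxycarbonyl)methyl member, 2.9 kcal/mol, is lower than that for the cyclopropyl member, 6.8 kcal/mol.

And the C1-C4 distance at the transition state, how does it go with the barrier?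

In this pair the lower barrier in electronic energy above the separated molecules at ωB97M-V/def2-TZVP//B3LYP-D3(BJ)/def2-SVP in the gas phase goes with the longer C1-C4 distance at the transition state.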